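`COc1ccccc1[N:3]=[N+:1]=[N-:7].C[C:4]#[C:8]Br>>COc1ccccc1-[n:3]1[n:1][n:7][c:4](C)[c:8]1Br`

`CC(C)(C)[N:3]=[N+:1]=[N-:7].C[C:4]#[C:8]Br>>CC(C)(C)[n:3]1[n:1][n:7][c:4](C)[c:8]1Br`

Each of the two reactions drawn here, read from left to right, is a 1,3-dipolar cycloaddition of an azide to an alkyne.

Both the 2-methoxyphenyl member and the tert-butyl member use the same alkyne, a three-carbon chain with a methyl group on C4, a bromine atom on C8 and a triple bond between C4 and C8. Both also contain the same azide unit, a chain of the three nitrogen atoms N3, N1 and N7, drawn with a double bond on each side of N1, a positive formal charge on the central N1 and a negative formal charge on the terminal N7. In each member two new bonds form: N3-C8 joins the substituted azide nitrogen to the bromine-bearing alkyne carbon, and N7-C4 joins the terminal azide nitrogen to the methyl-bearing alkyne carbon. No bond is drawn as breaking; C8-C4 and N1-N7 remain as bonds of the new ring. The one group that is changed sits on N3, an atom that gains a bond. In the 2-methoxyphenyl member it is a benzene ring attached to N3 through a ring carbon, with a methoxy group on the neighbouring ring carbon; in the tert-butyl member N3 bears a carbon that carries three methyl groups. Each product is a triazole, a five-membered ring running through N3, N1, N7, C4 and C8. Bromine stands on C8, next to N3, and the methyl group stands on C4, next to N7.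

Each structure is the one optimised in the gas phase, and the solvent model is laid on it by a single point; either member's barrier starts from the separated molecules; electronic energy and the level B3LYP-D3(BJ)/def2-SVP hold for every barrier here; at 1.0 kcal/mol or less a gap counts as too close to call. For the 2-methoxyphenyl member the barrier in the gas phase is 14.7 kcal/mol, for the tert-butyl member it is 16.3 kcal/mol; between the two lies a gap of 1.6 kcal/mol, the 2-methoxyphenyl member being the lower. The barriers in a conductor-like polarizable continuum model of toluene are 15.4 kcal/mol for the 2-methoxyphenyl member and 17.5 kcal/mol for the tert-butyl member, a gap of 2.1 kcal/mol with the 2-methoxyphenyl member as the lower. With the change of medium the 2-methoxyphenyl member's barrier moves by +0.7 kcal/mol and the tert-butyl member's by +1.2 kcal/mol; the gap between the two, counted as the tert-butyl member's barrier less the 2-methoxyphenyl member's, changes from +1.6 kcal/mol to +2.1 kcal/mol, by 0.5 kcal/mol. Over 420 counted pairs, made of 327 reactions of this class, the same change of medium moves a barrier by 1.2 kcal/mol in the median and a pair's gap by 0.2 kcal/mol, sizes without sign; eight of ten gaps move by 0.5 kcal/mol or less; of the 226 pairs whose gap is called in the gas phase, the order is kept in the conductor-like model of toluene by 201, turned round by none and too close to call for 25; the count holds this pair too. As for a further pair of this class, the gap in the gas phase carries over to the conductor-like model of toluene as it is, within 0.5 kcal/mol in eight cases of ten; a barrier by itself moves by 1.2 kcal/mol in the median, at least twice as far as a gap (0.2 kcal/mol); these numbers are on the change of medium alone, not on how true the continuum model is. With 0.5 kcal/mol, the move of this pair's gap lies within the 0.5 kcal/mol that eight of ten keep; the pair's order holds: the 2-methoxyphenyl member has the lower barrier in the gas phase and in the conductor-like model of toluene.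

How often such an estimate holds was counted on some computed cases of the class; for further cases it may hold less often.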